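Let's start with what you can read off the board. You have two dienes, `[CH2:8]=[CH:2][C:3](=[CH2:6])F` and `[CH2:8]=[CH:2][C:3](=[CH2:6])C`, and each meets the same partner, `[CH2:9]=[CH:7]C(=O)OC`, with its ester group on C7. What differs? One group on C3: a fluorine in the fluoro member, a methyl group in the methyl member. Where does that group sit? C3 forms no new bond of its own, yet it is no spectator. C3-C6 drops to a single bond and C2-C3 rises to a double bond. Its neighbour C6 is an end of the diene, and C6-C9 forms there. At the other end of the diene, C8-C7 forms. C8-C2 and C7-C9 each drop to a single bond. The product is a ring of six carbons that keeps the changed group on C3 and the ester group on C7. Both transition states are endo, with the ester carbonyl group s-cis to the reacting C7-C9 double bond, and with six reacting atoms in a ring.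

What would you expect from the structures alone? The forecaster reasoned that a methyl group would push electron density into the diene. It thought this would help the diene mix with the empty orbital of its partner. The forecaster argued that fluorine would pull density out through the sigma framework. It expected the lone pairs of fluorine to give back only some of that density. The forecaster also reasoned that fluorine would resist rehybridization at C3 and add a small extra cost, but that premise is mistaken: C3 is trigonal in both the diene and the product, so it does not rehybridize. The forecaster expected the methyl member to have the lower barrier, and it guessed a size for the gap.

The level is ωB97M-V/def2-TZVP//B3LYP-D3(BJ)/def2-SVP in the gas phase and the energies are given in electronic energy, unless something else is named; a barrier is counted from the separated molecules. On the direction of the effect, the blind forecast that the methyl member would have the lower barrier holds: the barrier in electronic energy above the separated molecules at ωB97M-V/def2-TZVP//B3LYP-D3(BJ)/def2-SVP in the gas phase for the fluoro member, 18.0 kcal/mol, is higher than that for the methyl member, 16.8 kcal/mol. In the calculation, the barrier in electronic energy above the separated molecules at ωB97M-V/def2-TZVP//B3LYP-D3(BJ)/def2-SVP in the gas phase of the fluoro member lies 1.2 kcal/mol above that of the methyl member. The blind forecast of 1.5 kcal/mol for the gap by which the methyl member would lie below the other, both barriers taken in electronic energy above the separated molecules at ωB97M-V/def2-TZVP//B3LYP-D3(BJ)/def2-SVP in the gas phase, came out 0.3 kcal/mol too large, which counts as a hit.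

Now look at each member's transition state. Which forming bond do you ask about? Start with C6-C9, next to the changed group on C3, then go on to C8-C7. The bond orders are of Wiberg's kind, in the IAO basis, at B3LYP-D3(BJ)/def2-SVP. At the transition state of the fluoro member, C6-C9 is further along than C8-C7, and at the transition state of the methyl member, C6-C9 is further along than C8-C7. Where on the path do these structures stand? The transition state is early in both members. How far have the forming bonds come, and how evenly? The two members are about the same in the mean share of their change in bond order that the two forming bonds have made, the share of its change in bond order that C8-C7 has made, the share of its change in bond order that C6-C9 has made and the synchronicity, all at the transition state.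

Where does the step end? The reaction energy in electronic energy between the separate, relaxed molecules of the two sides at ωB97M-V/def2-TZVP//B3LYP-D3(BJ)/def2-SVP in the gas phase for the methyl member, -46.9 kcal/mol, and that for the fluoro member, -47.2 kcal/mol, are about the same. Finally, put one other pair of barriers beside these: the barrier in electronic energy above the separated molecules at B3LYP-D3(BJ)/def2-SVP in the gas phase for the methyl member, 9.4 kcal/mol, is lower than that for the fluoro member, 11.1 kcal/mol.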